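A: In `c1ccc(cc1-c1cnc2c(c1)c(-c1c[n:4]cnc1)c[nH]2)C(OC)=O.C[CH2:8][Br:6]>>c1(-c2cc3c(nc2)[nH]cc3-c2c[n+:4](cnc2)[CH2:8]C)cccc(C(OC)=O)c1.[Br-:6]` the two bonds at stake are N4-C8, which forms, and C8-Br6, which breaks. In kind, the step is an SN2 attack on an alkyl halide by a pyridine-type ring nitrogen.

B: What stands around the reacting atoms?

A: N4 is a ring nitrogen of the substrate and bears no hydrogen. That ring is six-membered and holds two nitrogens with one carbon between them. It is joined through a carbon-carbon bond to the five-membered ring of a fused system, and the ester group stands on a benzene ring attached to the six-membered ring of that fused system. C8 is the methylene carbon of the bromoethane, with a methyl group and Br6 on it.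

B: And the product side?

A: There N4 carries the ethyl group and a formal positive charge, and Br6 stands alone as bromide.

B: How long are the two bonds at the transition state?

A: The bromoethane has C8-Br6 measuring 1.96 Å in the path's first minimum. The saddle point shows 1.96 Å for N4-C8 and 2.59 Å for C8-Br6 in the transition structure. The product has N4-C8 of length 1.49 Å at the product end of the path.

B: What do the bond orders say there?

A: On these, Wiberg bond orders and charges were taken from GFN2-xTB. The computed saddle point has a bond order of 0.36 for N4-C8 in the transition state and a bond order of 0.49 for C8-Br6.

B: Which partner gives electrons, the substrate or the bromoethane?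

A: The substrate has given up charge at the saddle point, and the bromoethane has taken up charge at the saddle point.

B: What is the barrier?

A: Structures and energies were taken from OrbMol v2, which is a neural network potential. Energies are gas-phase free energy (298 K, 1 atm, Grimme's treatment of low modes), measured from the separated molecules, if nothing else is said. The climb comes out as a 42.8 kcal/mol barrier. The path was followed from a single starting conformer. The potential imitates ωB97M-V in def2-TZVPD.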